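`COC(=O)[C:2]#[N+:1][N-:6]C.[CH:9]#[CH:8]`

Five atoms carry the whole change in this step: C2, N1 and N6 of `COC(=O)[C:2]#[N+:1][N-:6]C`, and C8 and C9 of `[CH:9]#[CH:8]`. At the saddle point these reacting atoms form a ring of five atoms. In the drawn structures C2 bears the methyl ester group and N6 bears a methyl group; N1 lies between them with a formal positive charge, and N6 has the formal negative one. The two carbons of the alkyne each bear one hydrogen. C2-C9 forms and N6-C8 forms, and with these two new bonds the ring of `COC(=O)[c:2]1[n:1][n:6](C)[cH:8][cH:9]1` is closed, with both formal charges gone. The whole step reads `COC(=O)[C:2]#[N+:1][N-:6]C.[CH:9]#[CH:8]>>COC(=O)[c:2]1[n:1][n:6](C)[cH:8][cH:9]1`.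

The saddle point and the minima on both sides of it were optimised at B3LYP-D3(BJ)/def2-SVP in the gas phase; each of the other levels considered below enters as a single point on those structures. What a review of this case can ask is limited. How high is the barrier at the level of the geometries? What does each of the other levels give for the same saddle point? And by how much does each of them differ from the geometry's own level? On the convention, barriers are counted from the complex of the two partners; unless something else is named they are given in electronic energy, in the gas phase, at B3LYP-D3(BJ)/def2-SVP.

For the climb to the saddle point the calculation gives a 7.1 kcal/mol barrier in electronic energy above the complex of the two partners at B3LYP-D3(BJ)/def2-SVP in the gas phase. With the dispersion term left out and the other basis set in place, the result is a 7.7 kcal/mol barrier in electronic energy above the complex of the two partners at B3LYP/6-31G(d)//B3LYP-D3(BJ)/def2-SVP in the gas phase. The dispersion term restored, one obtains a 6.2 kcal/mol barrier in electronic energy above the complex of the two partners at B3LYP-D3(BJ)/6-31G(d)//B3LYP-D3(BJ)/def2-SVP in the gas phase. Next stands a 10.5 kcal/mol barrier in electronic energy above the complex of the two partners at M06-2X/6-311+G(d,p)//B3LYP-D3(BJ)/def2-SVP in the gas phase. The remaining level yields a 10.9 kcal/mol barrier in electronic energy above the complex of the two partners at ωB97X-D/def2-TZVP//B3LYP-D3(BJ)/def2-SVP in the gas phase.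

The energy of the step as a whole is a separate matter. At the geometry's own level the computed value is a -111.2 kcal/mol reaction energy in electronic energy between the minima at the two ends of the path at B3LYP-D3(BJ)/def2-SVP in the gas phase. The single points return a -110.2 kcal/mol reaction energy in electronic energy between the minima at the two ends of the path at B3LYP/6-31G(d)//B3LYP-D3(BJ)/def2-SVP in the gas phase and a -112.1 kcal/mol reaction energy in electronic energy between the minima at the two ends of the path at B3LYP-D3(BJ)/6-31G(d)//B3LYP-D3(BJ)/def2-SVP in the gas phase. The other two levels give a -112.8 kcal/mol reaction energy in electronic energy between the minima at the two ends of the path at M06-2X/6-311+G(d,p)//B3LYP-D3(BJ)/def2-SVP in the gas phase and a -113.9 kcal/mol reaction energy in electronic energy between the minima at the two ends of the path at ωB97X-D/def2-TZVP//B3LYP-D3(BJ)/def2-SVP in the gas phase.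

The shifts of the barrier are taken in the same order of levels. Set against B3LYP-D3(BJ)/def2-SVP, B3LYP/6-31G(d)//B3LYP-D3(BJ)/def2-SVP moves the barrier, counted from the complex of the two partners, by 0.6 kcal/mol, which counts as about the same, both in electronic energy in the gas phase. Set against B3LYP-D3(BJ)/def2-SVP, B3LYP-D3(BJ)/6-31G(d)//B3LYP-D3(BJ)/def2-SVP moves the barrier, counted from the complex of the two partners, by 1.0 kcal/mol, which counts as about the same, both in electronic energy in the gas phase. Set against B3LYP-D3(BJ)/def2-SVP, M06-2X/6-311+G(d,p)//B3LYP-D3(BJ)/def2-SVP raises the barrier, counted from the complex of the two partners, by 3.3 kcal/mol, both in electronic energy in the gas phase. Set against B3LYP-D3(BJ)/def2-SVP, ωB97X-D/def2-TZVP//B3LYP-D3(BJ)/def2-SVP raises the barrier, counted from the complex of the two partners, by 3.7 kcal/mol, both in electronic energy in the gas phase.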